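I count the bonds in `Br[C:6]#[N+:7][O-:4].C[C:2](c1cccc(Cl)c1)=[CH2:5]>>C[C@@:2]1(c2cccc(Cl)c2)[O:4][N:7]=[C:6](Br)[CH2:5]1`. C6-C5 forms, and O4-C2 forms. C5-C2 drops to a single bond. C6-N7 is drawn triple on the left and double on the right. O4-N7 is drawn single on both sides. No atom leaves.

Now I place the groups. C6 carries the bromine. N7 carries the formal plus and O4 the formal minus. C2 carries the methyl group and the chlorophenyl group, and C5 is the methylene end. The product holds a five-membered ring, and I walk round it: C2, O4, N7, C6, C5. The step drawn here, read from left to right, is a 1,3-dipolar cycloaddition of a nitrile oxide to an alkene.

At the saddle point the reacting atoms form a ring of five atoms. I need to be clear about where that structure comes from. The saddle point and the minima on both sides were optimised at B3LYP-D3(BJ)/def2-SVP. Every other level here is a single point on those geometries. So I have two questions. What does each single point do to the barrier? And how high is the barrier at each level?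

I fix the convention now: unless something else is named, barriers are counted from the separated molecules and given in electronic energy, in the gas phase, at B3LYP-D3(BJ)/def2-SVP. I take B3LYP/def2-SVP first, then M06-2X/6-31G(d). For the first of these, with B3LYP-D3(BJ)/def2-SVP as the reference, B3LYP/def2-SVP//B3LYP-D3(BJ)/def2-SVP gives a barrier, counted from the separated molecules, that is 7.4 kcal/mol higher, in electronic energy in the gas phase. For the second, with B3LYP-D3(BJ)/def2-SVP as the reference, M06-2X/6-31G(d)//B3LYP-D3(BJ)/def2-SVP gives a barrier, counted from the separated molecules, that is 4.3 kcal/mol higher, in electronic energy in the gas phase.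

That settles the shifts, and I move to the barriers themselves. On the geometries optimised at B3LYP-D3(BJ)/def2-SVP, the saddle point's and those of the minima on both sides, the barrier in electronic energy above the separated molecules in the gas phase comes to 3.3 kcal/mol at B3LYP-D3(BJ)/def2-SVP, 10.7 kcal/mol at B3LYP/def2-SVP and 7.6 kcal/mol at M06-2X/6-31G(d).

Now the two ends of the step, from the separate bromo compound and alkene to the ring. I keep the same order of levels. The calculation gives a reaction energy of -51.1 kcal/mol at B3LYP-D3(BJ)/def2-SVP in the gas phase, in electronic energy, between the separate, relaxed molecules of the two sides. Next comes a reaction energy of -44.3 kcal/mol at B3LYP/def2-SVP//B3LYP-D3(BJ)/def2-SVP in the gas phase, in electronic energy, between the separate, relaxed molecules of the two sides. The last entry is a reaction energy of -63.0 kcal/mol at M06-2X/6-31G(d)//B3LYP-D3(BJ)/def2-SVP in the gas phase, in electronic energy, between the separate, relaxed molecules of the two sides.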